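`C[S@@:7](=O)[O:3][CH2:9][C:2](c1ccco1)=[CH2:4]`

Five atoms make up the ring in which the bonds change at the saddle point: S7, O3, C9, C2 and C4. The step as drawn is `C[S@@:7](=O)[O:3][CH2:9][C:2](c1ccco1)=[CH2:4]>>C[S@:7](=O)([CH2:4][C:2](c1ccco1)=[CH2:9])=[O:3]`. The step drawn here, read from left to right, is a [2,3] rearrangement of an allyl sulfinate to an allyl sulfone.

The starting material, `[CH2:4]=[C:2]([CH2:9][O:3][S@@:7](C)=O)c1ccco1`, is a sulfinate ester. S7 carries a methyl group, a doubly bonded oxygen and the singly bonded O3. O3 is bonded to the methylene carbon C9, and C9 is bonded to the alkene carbon C2. C2 bears a furan ring, attached through the ring carbon next to the furan oxygen, and is double-bonded to the terminal methylene carbon C4. In the step, C4-S7 forms and C9-O3 breaks. C2-C9 rises to a double bond, C4-C2 drops to a single bond, and O3-S7 rises to a double bond. In the product, `[CH2:9]=[C:2]([CH2:4][S:7](C)(=O)=[O:3])c1ccco1`, S7 is a sulfone sulfur bearing two doubly bonded oxygens, its methyl group and C4. C4 is now a methylene carbon between S7 and C2, and C9 is the terminal methylene carbon of the alkene.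

One level throughout, B3LYP-D3(BJ)/def2-SVP, gas phase, geometries and harmonic frequencies included; in this class one molecule passes through the saddle point; each barrier is taken from the reactant at its lowest located minimum. A barrier with zero-point energy is the electronic barrier plus the change in the energy that vibrations retain at absolute zero. With zero-point energy the barrier of this step reads 38.1 kcal/mol, in electronic energy 39.4 kcal/mol: they differ by the correction, -1.3 kcal/mol. The class is counted over 48 steps: their median correction is -1.1 kcal/mol, and four in five of them fall between -1.4 kcal/mol and -0.9 kcal/mol; the step told here lies inside that range. For a further step of the class: its electronic barrier less 1.1 kcal/mol, margin 0.3 kcal/mol: enough in at least four of five counted steps. Applied here the rule yields 38.3 kcal/mol, the calculation 38.1 kcal/mol; that leaves 0.2 kcal/mol, which is inside the margin.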